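`[H]/N=[C:4](/N)[N:1](C)/[C:2](O)=[N:3]/[H]`

Question: how does the carbon C4 of `[H]/N=[C:4](/N)[N:1](C)/[C:2](O)=[N:3]/[H]` move from N1 to N3 to give `[H]/N=C(/N)N/C(O)=N/C`, where on the path does the transition state lie, and how high is the barrier?

Start with what the drawn structures show. With the labels on the reacting atoms the reactant is `[H]/N=[C:4](/N)[N:1](C)/[C:2](O)=[N:3]/[H]`. N1 bears a methyl group and is bonded to both C2 and C4. C2 bears a hydroxyl group and is doubly bonded to N3, which bears one hydrogen. C4 bears an amino group and an imine nitrogen with its own hydrogen. In the product, `[H]/N=[C:4](/N)[NH:3]/[C:2](O)=[N:1]/C`, C4 keeps these two groups and N3 keeps its hydrogen. The changes are these: C4-N3 forms, N1-C4 breaks, N1-C2 rises to a double bond, and C2-N3 drops to a single bond. The reacting atoms N1, C2, N3 and C4 form a ring of four atoms at the transition state.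

What would one expect from the structures alone? The forecaster pictured N3 as the nucleophilic end, whose lone pair would attack C4. It reasoned that this attack should begin before the old link of C4 to N1 loosens, so that C4 would be gripped by both nitrogens near the top. The forecaster thought that the loss of the old bond would then come as a second stage. The forecaster judged reactant and product to be close to mirror images in energy, so the top should sit near the middle of the path. The forecaster argued that the small ring would make the shift costly, and it thought its figure for the barrier was set accordingly.

Now the path itself, from the reactant end. Two conventions are needed. For the energies, barriers are counted from the minimum at the reactant end of the path; unless something else is named they are given in electronic energy, in the gas phase, at B3LYP-D3(BJ)/def2-SVP. For the bonds, bond orders are Wiberg bond orders in the IAO basis and charges are IAO charges.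

The place to look at the start is C4 and its two nitrogen neighbours: at 1% of the stretch of the path in which the bonds change the electronic energy at B3LYP-D3(BJ)/def2-SVP in the gas phase is 13.7 kcal/mol above the minimum at the reactant end of the path, with C4-N3 at 2.40 Å (bond order 0.02), N1-C4 at 1.48 Å (0.92).

Where along the way does each of the two bonds pass its midpoint? The calculation finds that N1-C4 is half changed at 50% of the stretch of the path in which the bonds change, and that C4-N3 is half changed at 51% of that stretch. On the sequence: the blind forecast that C4-N3 would change before N1-C4 along the path does not hold: along the path N1-C4 and C4-N3 change together. The forecast that the path would run in two stages does not hold: the path runs in one stage.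

Where is the top? In the computed path the transition state comes at 51% of the stretch of the path in which the bonds change. As to its position, the blind forecast that the transition state would be central holds: judged by how far the bond changes have come, the transition state is central.

Beyond the top the same two distances are again what to look at: at 74% of the stretch of the path in which the bonds change the electronic energy at B3LYP-D3(BJ)/def2-SVP in the gas phase is 38.1 kcal/mol above the minimum at the reactant end of the path, with C4-N3 at 1.56 Å (bond order 0.85), N1-C4 at 2.09 Å (0.13).

How high is the top? The path's own energy profile has a 52.3 kcal/mol barrier in electronic energy above the minimum at the reactant end of the path at B3LYP-D3(BJ)/def2-SVP in the gas phase. A single-point energy on the same geometries yields a 51.7 kcal/mol barrier in electronic energy above the minimum at the reactant end of the path at ωB97M-V/def2-TZVP//B3LYP-D3(BJ)/def2-SVP in the gas phase. Concerning the height, the blind forecast of 36.0 kcal/mol for the barrier in electronic energy above the minimum at the reactant end of the path at B3LYP-D3(BJ)/def2-SVP in the gas phase was 16.3 kcal/mol too low.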